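`COC(=O)[C@:4]12[C@@H](C)[C@H](OC)[C@H:3]([CH:6]=[CH:2]1)[O:5][C:7]2=O>>COC(=O)[C:4]1=[CH:2][CH:6]=[CH:3][C@@H](OC)[C@@H]1C.O=[C:7]=[O:5]`

`COC(=O)[C@@:4]12[C@H](C)[C@@H]([N+](=O)[O-])[C@@H:3]([CH:6]=[CH:2]1)[O:5][C:7]2=O>>COC(=O)[C:4]1=[CH:2][CH:6]=[CH:3][C@H]([N+](=O)[O-])[C@H]1C.O=[C:7]=[O:5]`

Taken from left to right as drawn, each of the two reactions is a retro-Diels-Alder loss of carbon dioxide from the bicyclic adduct of a 2-pyrone and an alkene.

The methoxy member and the nitro member share one labelled framework and one set of bond changes. The left-hand side of each holds a single bicyclic molecule with C3 and C4 as its bridgeheads. Three bridges join these atoms: C2 and C6, linked by a double bond; the lactone bridge, in which O5 is bonded to C3 and the carbonyl carbon C7 is bonded to C4; and a bridge of two unlabelled carbons. The right-hand side of each holds two molecules: a six-membered carbon ring containing C4, C2, C6, C3 and the two unlabelled carbons, and carbon dioxide, which contains C7, O5 and the carbonyl oxygen of C7.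

Two bonds break: C4-C7 and C3-O5. C4-C2 and C6-C3 each rise to a double bond, and O5-C7 rises to a double bond as well, while C2-C6 drops to a single bond.

The changed group is a methoxy group in the methoxy member and a nitro group in the nitro member. On the left-hand side it stands on the unlabelled bridge carbon bonded to C3, next to an atom whose bonds change, and the methyl-bearing carbon lies between it and C4. On the right-hand side it stands on the same ring carbon, bonded to C3 of the double bond C6-C3.

Neither the kind of energy nor the medium changes: each number is an electronic reaction energy in the gas phase; a reaction energy is, for both members, the difference between the separate, relaxed molecules of the two sides, left-hand side subtracted from right-hand side; structures are not part of the comparison: reactants and products are those optimised at B3LYP-D3(BJ)/def2-SVP for both levels; a difference of 1.0 kcal/mol or less is too close to call; above that, the lower reaction energy is the more negative or less positive one.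

The reaction energies at B3LYP/def2-SVP are -16.1 kcal/mol (the methoxy member) and -18.6 kcal/mol (the nitro member); the two differ by 2.5 kcal/mol, with the nitro member the lower.

The methoxy member's reaction energy at B3LYP-D3(BJ)/def2-SVP amounts to -8.9 kcal/mol, the nitro member's to -11.3 kcal/mol; the two differ by 2.4 kcal/mol, with the nitro member the lower.

The difference, the nitro member's reaction energy less the methoxy member's, is itself a reaction energy: that of a formal exchange, the nitro member's reaction run forwards and the methoxy member's run backwards.

The shifts from B3LYP/def2-SVP to B3LYP-D3(BJ)/def2-SVP are +7.2 kcal/mol (the methoxy member) and +7.3 kcal/mol (the nitro member); that takes the difference from -2.5 kcal/mol to -2.4 kcal/mol: a change of 0.1 kcal/mol.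

For this class the count runs over 115 pairs, which draw on 117 reactions: the median sizes are 6.0 kcal/mol for the shift of a reaction energy and 0.2 kcal/mol for the change of a difference; in eight pairs out of ten the change stays at 0.6 kcal/mol or less; of 59 pairs with a lower member at B3LYP/def2-SVP, that member is still the lower at B3LYP-D3(BJ)/def2-SVP in 47, the other one in none, and the call is too close in 12; this pair is one of the pairs counted for the class.

Looking ahead to the next pair of this class, no correction is applied: the difference at B3LYP/def2-SVP is taken over at B3LYP-D3(BJ)/def2-SVP, and eight times out of ten that misses by 0.6 kcal/mol or less; in 47 of the 59 ranked pairs the lower member stays the same; single reaction energies are shifted at least twice as much, 6.0 kcal/mol against 0.2 kcal/mol in the median; the accuracy of either level is not what these counts test.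

This pair's own difference changes by 0.1 kcal/mol between the two settings, within the rule's 0.6 kcal/mol; and the nitro member keeps the lower reaction energy from B3LYP/def2-SVP to B3LYP-D3(BJ)/def2-SVP.

How often such an estimate holds was counted on some computed cases of the class; for further cases it may hold less often.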